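At the reactant end of the path, before any bond has started to change, the molecule is a cyclobutene with a single substituent, an aryl group. The reaction as drawn is `N#Cc1cccc([C@H:3]2[CH:4]=[CH:9][CH2:8]2)c1>>N#Cc1cccc(/[CH:3]=[CH:4]\[CH:9]=[CH2:8])c1`. The step drawn here, read from left to right, is an electrocyclic ring opening of a cyclobutene. The ring of the reactant holds four carbon atoms and one double bond. Around that ring run C3, C4, C9 and C8: C4-C9 is the double bond, while C3-C4, C9-C8 and C3-C8 are single bonds. C3 holds one hydrogen and the aryl group besides its two ring neighbours, and as drawn it is a stereocentre. C8 is a methylene carbon with two hydrogens and no substituent. C4 and C9 each hold one hydrogen. The aryl group is a benzene ring with a cyano group in the meta position relative to the point of attachment to C3. The cyano group stands on a ring carbon of that benzene ring, and no reacting atom bears it directly.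

Across the step, C3-C8 breaks, and this is the one bond of the step that is lost outright. No new bond joins atoms that were apart in the reactant. The other three changes are changes of order along the carbon chain that remains. C3-C4 rises to a double bond. C9-C8 rises to a double bond. C4-C9 drops to a single bond. The four reacting carbons thus end as an open chain with C3 and C8 at its two ends and C4 and C9 between them. Each of these carbons keeps the hydrogens it holds in the reactant, so no hydrogen moves, and reactant and product are isomers. The aryl group stays on C3, which now carries a double bond and one hydrogen, and the stereocentre is gone. C8 ends as a terminal methylene group. The product is a diene whose two double bonds, C3-C4 and C9-C8, are linked through the single bond C4-C9, and the benzene ring stands directly on C3. As drawn, the double bond C3-C4 has the aryl group and C9 on the same side.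

A bond's progress is the share made of its change in Wiberg bond order from end to end of the path; the energies, electronic, in the gas phase, at B3LYP-D3(BJ)/def2-SVP, count from the minimum at the reactant end of the path. 35.3 kcal/mol is the barrier, -9.5 kcal/mol the reaction energy. The saddle point in numbers: C3-C8 2.20 Å (bond order 0.55). 46%: so far the breaking bond has come at the saddle point; over 207 steps of the class, computed alike, the median is 45%, and the middle eight tenths run from 41% to 49%: this step lies inside that span. Up to a reaction energy of -9.5 kcal/mol, their median, these steps make up the more downhill half, with saddle points at a median of 46%; the other half at 43%: in this class the two halves do not part clearly; this step is of the more downhill half. Taken class by class, 67 classes computed alike: the classes' saddle points lie at a median of 25% in the third with the most downhill median reaction energies (-108.7 kcal/mol to -36.2 kcal/mol), 38% in the middle third, 49% in the third at the uphill end (-15.5 kcal/mol to +29.5 kcal/mol); this step's class, at -9.5 kcal/mol, belongs to the last third; for related steps textbooks know this direction, the more downhill the earlier the saddle point, as the Hammond postulate.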